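`[CH:1]#[N+:3][CH2-:7].CC(C)(C)C(=O)[CH:6]=[CH2:4]`

A carbonyl group bearing a tert-butyl group sits on C6, one end of the double bond in the reaction `[CH:1]#[N+:3][CH2-:7].CC(C)(C)C(=O)[CH:6]=[CH2:4]>>CC(C)(C)C(=O)[C@@H:6]1[CH2:7][N:3]=[CH:1][CH2:4]1`. The step drawn here, read from left to right, is a 1,3-dipolar cycloaddition of a nitrile ylide to an alkene.

What is each molecule on the left? The ylide `[CH:1]#[N+:3][CH2-:7]` is a chain of three heavy atoms. C1 stands at one end and carries one hydrogen, C7 is a methylene end at the other, and a triple bond lies on the C1 side of the nitrogen. N3 bears the formal plus charge and C7 the formal minus charge. The alkene `[CH2:4]=[CH:6]C(=O)C(C)(C)C` has C4 as its bare methylene end and C6 as the end with one hydrogen and the carbonyl group.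

What is the molecule on the right? The product `CC(C)(C)C(=O)[C@H]1CC=NC1` is a single uncharged molecule with a five-membered ring that contains one nitrogen and a carbon-nitrogen double bond.

Which bonds are new? C1-C4 is a new bond, joining one end of the ylide to the methylene end of the alkene. C7-C6 is the second new bond, joining the other end of the ylide to the carbon with the carbonyl group.

Which bonds are gone? No pair of bonded atoms comes apart. C4-C6 drops to a single bond, and the triple bond of the ylide appears as the double bond of the ring. C6 is a stereocentre in the product, drawn with one configuration.

Throughout this class two molecules become one; each reaction energy is the difference between the separate, relaxed molecules of the two sides: what the product side has, less what the reactant side has; the geometries, the harmonic frequencies and the energies all come from one level, B3LYP-D3(BJ)/def2-SVP in the gas phase. A correction of +6.5 kcal/mol leads from this step's reaction energy of -70.4 kcal/mol in electronic energy to -63.9 kcal/mol with zero-point energy. Zero-point energy is what vibrations hold even at absolute zero; where two molecules join, part of their translation and rotation turns into new vibrations, which add to the product side's zero-point energy. Over 22,029 computed steps of every class in which two molecules become one (up to 28 non-hydrogen atoms), the corrections centre on a median of +4.5 kcal/mol, with four in five between +3.4 kcal/mol and +5.6 kcal/mol; for a similar step of a class not counted here: add 4.5 kcal/mol to its electronic reaction energy; margin 1.1 kcal/mol. That margin comes from the classes counted, most of them cycloadditions, and holds less often outside them. Within the class, over 262 counted steps, the correction has its median at +6.1 kcal/mol; +5.6 kcal/mol to +6.6 kcal/mol holds four of five; this step lies inside that range. With the class known, add 6.1 kcal/mol to a further step's electronic reaction energy to get the one with zero-point energy, with a margin of 0.5 kcal/mol (how far that range reaches from its median); what the margin covers is the correction's spread, not the error of a reaction energy. Here the rule by the count of molecules yields -65.9 kcal/mol and the calculation -63.9 kcal/mol: a gap of 2.0 kcal/mol, outside that rule's margin of 1.1 kcal/mol. With the class's median instead, -70.4 kcal/mol plus 6.1 kcal/mol makes -64.3 kcal/mol, 0.4 kcal/mol away from the computed -63.9 kcal/mol, inside the class's margin of 0.5 kcal/mol; of the two the class's rule lands nearer.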